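`C=C[C:1]#[N+:8][O-:3].FC(F)(F)Oc1ccc([C:9]#[N:2])cc1`

Two groups stand next to the reacting atoms: a vinyl group on C1 of `C=C[C:1]#[N+:8][O-:3]`, and on C9 of `FC(F)(F)Oc1ccc([C:9]#[N:2])cc1` a benzene ring that carries a trifluoromethoxy group para to C9. The step as drawn is `C=C[C:1]#[N+:8][O-:3].FC(F)(F)Oc1ccc([C:9]#[N:2])cc1>>C=C[c:1]1[n:8][o:3][c:9](-c2ccc(OC(F)(F)F)cc2)[n:2]1`. The step drawn here, read from left to right, is a 1,3-dipolar cycloaddition of a nitrile oxide to a nitrile. The left side holds two molecules. In the nitrile oxide, C1 is triple-bonded to N8, which carries a formal positive charge, and O3, bonded to N8, carries a formal negative charge. In the nitrile, C9 is triple-bonded to the terminal nitrogen N2. Neither C1 nor C9 bears a hydrogen. The right side holds one molecule, `C=C[c:1]1[n:8][o:3][c:9](-c2ccc(OC(F)(F)F)cc2)[n:2]1`, an oxadiazole drawn without formal charges, whose five-membered ring runs through C1, N8, O3, C9 and N2. Two bonds are new on this side, and both start from the end atoms of the three-atom unit of the nitrile oxide. C1-N2 joins the carbon of that unit to the nitrile nitrogen, and O3-C9 joins its oxygen to the nitrile carbon. No bond between labelled atoms is gone. C1-N8 and N2-C9, triple on the left side, stand as ring bonds on the right. In the orientation drawn, the carbon with the vinyl group lies between N8 and N2, and the carbon with the benzene ring lies between O3 and N2. The geometries come from B3LYP-D3(BJ)/def2-SVP and stay the same at both levels; the comparison is of electronic energies in the gas phase; each reaction energy is taken between the separate, relaxed molecules of the two sides. This step's reaction energy reads -53.3 kcal/mol at B3LYP/def2-SVP and -58.0 kcal/mol at B3LYP-D3(BJ)/def2-SVP: the reaction energy shifts by -4.7 kcal/mol. Over 66 counted steps of this class, the median shift is -4.4 kcal/mol and eight of ten fall between -5.0 kcal/mol and -3.7 kcal/mol; this step, one of those counted, lies inside that span. On a further step of the class, the reaction energy at B3LYP-D3(BJ)/def2-SVP is estimated as the one at B3LYP/def2-SVP less 4.4 kcal/mol, with a margin of 0.7 kcal/mol, that span's farthest reach from its median; such a margin covers the move from one level to the other and says nothing of the error left at the second. This step by the rule: -53.3 kcal/mol less 4.4 kcal/mol comes to -57.7 kcal/mol; the calculation at B3LYP-D3(BJ)/def2-SVP has -58.0 kcal/mol; the difference, 0.3 kcal/mol, is inside the margin.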